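Notes to self, on `COc1ccccc1[C@@H:8]([CH3:1])[O:3][CH:7]=[O:2]>>COc1ccccc1[CH:8]=[CH2:1].[O:3]=[CH:7][OH:2]`: H1-O2 is the one bond to make, and H1-C1 and C8-O3 are the two to break. The step drawn here, read from left to right, is an ester pyrolysis (syn elimination of an acid from a carboxylic or carbonic ester).

The reactant is a formate ester, `COc1ccccc1[C@@H:8]([CH3:1])[O:3][CH:7]=[O:2]`. Its alcohol part is a secondary benzylic carbon, C8, and C8 carries four different things: one hydrogen, the methyl carbon C1, the ester oxygen O3 and a benzene ring. That ring has six carbons as drawn and bears a methoxy group on the carbon next to the one joined to C8, an ortho relationship. C8 is the stereocentre of the molecule. C1 is a plain methyl carbon with three hydrogens, and H1 is the one of these that gets transferred. On the acyl side, O3 is joined to C7, and C7 bears one hydrogen and the carbonyl oxygen O2. The formyl carbon has no further substituent. The methoxy group carries no labels and has no bond on the list of changes.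

H1 goes from C1 to O2, the carbonyl oxygen of the same molecule. C8-O3 breaks, and the ester oxygen is lost from the benzylic carbon. C1-C8 rises to a double bond. O3-C7 rises to a double bond, and C7-O2 drops to a single bond. At the saddle point the reacting atoms H1, C1, C8, O3, C7 and O2 form a ring of six atoms. Two molecules come out: `[CH2:1]=[CH:8]c1ccccc1OC`, with a new vinyl group on the benzene ring, C8 now bearing one hydrogen and C1 two, and `[O:3]=[CH:7][OH:2]`, formic acid, where C7 now holds the carbonyl oxygen O3 and the hydroxyl oxygen O2 carrying the former H1.

On geometries from B3LYP-D3(BJ)/def2-SVP throughout: electronic energies in the gas phase, with barriers from the reactant at its lowest located minimum. From M06-2X/def2-TZVP to ωB97M-V/def2-TZVP this step's barrier goes from 52.0 kcal/mol to 49.2 kcal/mol: by -2.8 kcal/mol. Among the 151 steps of its class computed alike the median move is -2.5 kcal/mol; between -2.8 kcal/mol and -1.5 kcal/mol lie eight of ten: this step lies at the lower edge of that span. A next step of this class computed alike: its barrier at M06-2X/def2-TZVP plus the class's median, give or take 1.0 kcal/mol, is what to expect at ωB97M-V/def2-TZVP: it held in eight of ten or more of these steps. On this step itself 52.0 kcal/mol with the median added gives 49.5 kcal/mol, 0.3 kcal/mol from the 49.2 kcal/mol at ωB97M-V/def2-TZVP: within that allowance; with nothing added the two barriers lie 2.8 kcal/mol apart; this step is one of the 151 steps counted.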